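Bonds to make and break in `O=C1C=C(F)C(=O)[CH:10]=[CH:2]1.C[C:9](=[O:4])[O:5][OH:8]>>O=C1C=C(F)C(=O)[C@@H:10]2[C@H:2]1[O:8]2.C[C:9]([OH:4])=[O:5]`: C2-O8, C10-O8 and H8-O4 form, O8-H8 and O8-O5 break.

The step drawn here, read from left to right, is an epoxidation of an alkene by a peracid (the Prilezhaev reaction).

The alkene partner, `O=C1[CH:2]=[CH:10]C(=O)C(F)=C1`, is a fluorinated benzoquinone: a six-membered ring with two carbonyl groups opposite each other and two ring double bonds. C2 and C10 are the carbons of one of those double bonds; each bears one hydrogen and is joined to a ring carbonyl carbon. The fluorine stands on the other double bond, on the carbon next to the carbonyl carbon that C10 is joined to. That second double bond has no labelled atom and stays as drawn, as do both ring carbonyl groups.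

The peracid, `C[C:9](=[O:4])[O:5][OH:8]`, is peracetic acid: a methyl group on C9, C9 double-bonded to O4 and single-bonded to O5, then the O8-O5 link, and H8 on the end oxygen O8.

O8 is the oxygen transferred: it parts from O5 and from H8 and ends up bonded to C2 and C10. H8 passes to O4. On the alkene side, C2-C10 drops to a single bond. On the peracid side, C9-O4 drops to a single bond and O5-C9 rises to a double bond.

New in `O=C1C(F)=CC(=O)[C@@H:2]2[O:8][C@H:10]12` is a three-membered epoxide ring of C2, C10 and O8, fused to the six-membered ring, with C2 and C10 each bearing O8 and its hydrogen. The other product, `C[C:9](=[O:5])[OH:4]`, is acetic acid, with O5 as its carbonyl oxygen and O4 carrying the former H8.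

Electronic energies in the gas phase, barriers from the separated molecules; both levels on geometries from B3LYP-D3(BJ)/def2-SVP. This step's barrier is 34.3 kcal/mol at M06-2X/def2-TZVP and 29.9 kcal/mol at ωB97M-V/def2-TZVP: it moves by -4.4 kcal/mol. The 176 steps of its class computed alike show -3.9 kcal/mol in the median for that change, eight of ten between -4.4 kcal/mol and -3.1 kcal/mol: this step lies at the lower edge of that span. In eight of ten or more of these steps the class's median, added to the barrier at M06-2X/def2-TZVP, gave the barrier at ωB97M-V/def2-TZVP to within 0.8 kcal/mol: on a next step of the class computed alike allow for that much. On this step itself 34.3 kcal/mol with the median added gives 30.4 kcal/mol, 0.5 kcal/mol from the 29.9 kcal/mol at ωB97M-V/def2-TZVP: within that allowance; without the median added the miss is 4.4 kcal/mol; this step is itself among the 176 steps counted.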